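`C[N:4]1[C:6](=O)[CH2:5][C@H:2]1C1CCC1`

C5-C6 and C2-N4 are the two bonds that have to break in `C[N:4]1[C:6](=O)[CH2:5][C@H:2]1C1CCC1>>C[N:4]=[C:6]=O.C1CC([CH:2]=[CH2:5])C1`.

As drawn, from left to right, this step is a [2+2] cycloreversion of a beta-lactam to an alkene and an isocyanate.

What does the reactant hold at its reacting atoms? In `C[N:4]1[C:6](=O)[CH2:5][C@H:2]1C1CCC1` the four-membered ring runs N4, C6, C5, C2 and back to N4. N4 carries a methyl group, and C6 is the carbonyl carbon, with its oxygen outside the ring. C5 is a methylene group. C2 is a stereocentre that bears one hydrogen and a cyclobutyl group, a second four-membered ring attached by a single bond.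

What comes out of the ring? Two separate molecules, and each takes two of the ring atoms. N4 and C6 leave as the isocyanate `C[N:4]=[C:6]=O`, where N4-C6 rises to a double bond and C6 now stands between two double bonds, one to N4 and one to oxygen. C2 and C5 leave as the alkene `[CH2:5]=[CH:2]C1CCC1`, where C5-C2 rises to a double bond. C5 is now a methylene end, and C2, with its stereocentre gone, is a vinyl carbon bearing the cyclobutyl group.

Barriers from the reactant at its lowest located minimum, in electronic energy, in the gas phase, on geometries optimised at B3LYP-D3(BJ)/def2-SVP.

This step's barrier reads 53.6 kcal/mol at B3LYP-D3(BJ)/def2-SVP and 55.0 kcal/mol at ωB97M-V/def2-TZVP, a move by +1.4 kcal/mol.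

The median move among 46 steps of its class computed alike is +2.3 kcal/mol; eight of ten moves range from +1.4 kcal/mol to +4.7 kcal/mol: this step lies at the lower edge of that span.

A median move of +2.3 kcal/mol is less than the scatter around it: the allowance counts for more than the median; take what B3LYP-D3(BJ)/def2-SVP gives for the barrier of a next step computed alike, add the class's median, and the result estimates the ωB97M-V/def2-TZVP barrier within an allowance of 2.4 kcal/mol: of the steps counted, eight of ten or more bear that out.

Left as it stands, this step's 53.6 kcal/mol at B3LYP-D3(BJ)/def2-SVP lies 1.4 kcal/mol from its barrier at ωB97M-V/def2-TZVP; with the median added the sum reads 55.9 kcal/mol and misses by 0.9 kcal/mol: within the allowance.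

This step is itself among the 46 steps counted.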